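`CC[N:1]=[N+:5]=[N-:3].COC[C:8](C)=[CH2:4]`

Let us look first at what sits where. An ethyl group stands on N1 of the azide, and the chain runs from N1 through N5 to the bare terminal N3. On the alkene, C8 carries a methyl group and a methoxymethyl group, and C4 is a bare methylene end. We write the step on the board: `CC[N:1]=[N+:5]=[N-:3].COC[C:8](C)=[CH2:4]>>CC[N:1]1[N:5]=[N:3][C@:8](C)(COC)[CH2:4]1`.

The step drawn here, read from left to right, is a 1,3-dipolar cycloaddition of an azide to an alkene.

Two bonds form, N1-C4 and N3-C8, and a five-membered ring closes through N1, N5, N3, C8 and C4.

How hard should this be? The forecaster judged the alkene to be essentially unactivated. It reasoned that the ether oxygen stood one carbon away from the pi system. It concluded that little polarization would narrow the frontier-orbital gap with the azide. The forecaster thought that bonding at a fully substituted alkene carbon would cost something. It also expected a demanding transition state because the azide would have to bend. On the energy of the whole step, the forecaster reasoned that turning two pi bonds into two sigma bonds would dominate. The quaternary carbon should temper that gain slightly.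

Let us now agree on terms: energies are given in electronic energy at ωB97M-V/def2-TZVP//B3LYP-D3(BJ)/def2-SVP in the gas phase and a barrier is counted from the separated molecules, unless something else is named. The calculation gives a barrier of 20.5 kcal/mol above the separated molecules, in electronic energy at ωB97M-V/def2-TZVP//B3LYP-D3(BJ)/def2-SVP in the gas phase. As for the climb, the blind forecast of 24.0 kcal/mol for the barrier in electronic energy above the separated molecules at ωB97M-V/def2-TZVP//B3LYP-D3(BJ)/def2-SVP in the gas phase proved 3.5 kcal/mol too high.

We now go up the ladder of energies. The first rung is a barrier of 21.4 kcal/mol above the separated molecules, in electronic energy with zero-point energy at ωB97M-V/def2-TZVP//B3LYP-D3(BJ)/def2-SVP in the gas phase. Next comes a barrier of 20.9 kcal/mol above the separated molecules, in enthalpy at ωB97M-V/def2-TZVP//B3LYP-D3(BJ)/def2-SVP in the gas phase. The free-energy rung stands as a barrier of 34.1 kcal/mol above the separated molecules, in free energy (harmonic, 1 atm) at ωB97M-V/def2-TZVP//B3LYP-D3(BJ)/def2-SVP in the gas phase. A change of standard state brings us to a barrier of 32.2 kcal/mol above the separated molecules, in free energy (harmonic, 1 M) at ωB97M-V/def2-TZVP//B3LYP-D3(BJ)/def2-SVP in the gas phase.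

The treatment of low modes after Grimme gives each vibration an entropy between that of a harmonic oscillator and that of a free rotor, closer to the rotor the softer the vibration, and it leaves zero-point energy and enthalpy harmonic. With that treatment we find a barrier of 34.7 kcal/mol above the separated molecules, in free energy (low modes after Grimme, 1 atm) at ωB97M-V/def2-TZVP//B3LYP-D3(BJ)/def2-SVP in the gas phase. Its counterpart in the other standard state is a barrier of 32.8 kcal/mol above the separated molecules, in free energy (low modes after Grimme, 1 M) at ωB97M-V/def2-TZVP//B3LYP-D3(BJ)/def2-SVP in the gas phase.

Now, where do we start counting? The two partners also form a complex, and from there the calculation finds a barrier of 23.5 kcal/mol above the complex of the two partners, in electronic energy at ωB97M-V/def2-TZVP//B3LYP-D3(BJ)/def2-SVP in the gas phase. The low-mode free energy from that same start is a barrier of 25.8 kcal/mol above the complex of the two partners, in free energy (low modes after Grimme, 1 atm) at ωB97M-V/def2-TZVP//B3LYP-D3(BJ)/def2-SVP in the gas phase.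

Let us turn to the distance between the two zeros. Counted from the complex of the two partners the barrier in electronic energy at B3LYP-D3(BJ)/def2-SVP in the gas phase is 4.4 kcal/mol higher than counted from the separated molecules. One caution: in a basis of this size each partner borrows the other's basis functions once the two are close, which lowers the complex and the transition state by a few kcal/mol against the separated molecules (basis-set superposition).

Where does the step lead? The path shows a reaction energy that comes to -23.4 kcal/mol between the minima at the two ends of the path, in electronic energy at B3LYP-D3(BJ)/def2-SVP in the gas phase. We also write down a reaction energy that comes to -27.6 kcal/mol between the minima at the two ends of the path, in electronic energy at ωB97M-V/def2-TZVP//B3LYP-D3(BJ)/def2-SVP in the gas phase. The step ends with a reaction energy that comes to -32.4 kcal/mol between the separate, relaxed molecules of the two sides, in electronic energy at ωB97M-V/def2-TZVP//B3LYP-D3(BJ)/def2-SVP in the gas phase. The blind forecast of -27.0 kcal/mol for the reaction energy in electronic energy between the separate, relaxed molecules of the two sides at ωB97M-V/def2-TZVP//B3LYP-D3(BJ)/def2-SVP in the gas phase proved 5.4 kcal/mol too high.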